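Notes on the nitrone pair, one group swapped. The dipole is the same in both: `COC(=O)C[N+:6](=[CH2:1])[O-:3]`. C1 is a methylene carbon doubly bonded to N6, O3 carries the formal negative charge, N6 the formal positive one, and N6 also holds a carbon bearing the ester group. The alkene partners are `CO[CH:2]=[CH2:9]` and `O=C[CH:2]=[CH2:9]`. In each, C9 is the bare methylene end and C2 holds the group that varies: methoxy in one member, formyl in the other. As drawn, the methoxy member is `COC(=O)C[N+:6](=[CH2:1])[O-:3].CO[CH:2]=[CH2:9]>>COC(=O)C[N:6]1[CH2:1][CH2:9][C@H:2](OC)[O:3]1` and the formyl member is `COC(=O)C[N+:6](=[CH2:1])[O-:3].O=C[CH:2]=[CH2:9]>>COC(=O)C[N:6]1[CH2:1][CH2:9][C@H:2](C=O)[O:3]1`. Two bonds form, C1-C9 and O3-C2, while C1-N6 and C9-C2 each drop to a single bond. The product has a five-membered ring of N6, C1, C9, C2 and O3. So the varied group sits directly on an atom that gains a bond.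

From the structures one would expect the formyl alkene to give the normal orbital match. C1 should attack C9 much like a conjugate addition. Conjugated with the alkene, the formyl group should lower its acceptor level. The methoxy alkene would instead feed from a raised donor level into the nitrone's acceptor level. The forecaster argued that the methoxy lone pairs would cost some repulsion near O3. The forecaster judged that an enol ether would be a less reactive partner for a nitrone than an enal. The forecaster concluded that the formyl member would have the lower barrier, and it guessed a size for the gap.

Unless something else is named, barriers are counted from the separated molecules and given in electronic energy, in the gas phase, at ωB97M-V/def2-TZVP//B3LYP-D3(BJ)/def2-SVP. The blind forecast that the formyl member would have the lower barrier holds: the barrier in electronic energy above the separated molecules at ωB97M-V/def2-TZVP//B3LYP-D3(BJ)/def2-SVP in the gas phase for the methoxy member, 9.0 kcal/mol, is higher than that for the formyl member, 4.1 kcal/mol. On the size of that gap, the blind forecast of 2.5 kcal/mol for the gap by which the formyl member would lie below the other, both barriers taken in electronic energy above the separated molecules at ωB97M-V/def2-TZVP//B3LYP-D3(BJ)/def2-SVP in the gas phase, came out 2.4 kcal/mol too small. Stated directly, the barrier in electronic energy above the separated molecules at ωB97M-V/def2-TZVP//B3LYP-D3(BJ)/def2-SVP in the gas phase of the formyl member lies 4.9 kcal/mol below that of the methoxy member.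

Now the two transition states. By bond order is meant the Wiberg bond order in the IAO basis, by charge the IAO charge, at B3LYP-D3(BJ)/def2-SVP. The varied group stands on C2. The bond to ask about next is O3-C2. The share of its change in bond order that O3-C2 has made at the transition state of the methoxy member, 27%, is larger than that at the transition state of the formyl member, 21%. Then the other new bond: C1-C9 has made 41% of its change in bond order at the transition state of the methoxy member, and C1-C9 has made 46% of its change in bond order at the transition state of the formyl member. At the transition state of the formyl member, C1-C9 is further along than O3-C2. Along the path as a whole, the transition state is early in both members.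

Charges next, atom by atom, beginning where the group sits. The charge on C2 at the transition state of the formyl member, -0.17 e, is more negative than that at the transition state of the methoxy member, 0.11 e. At its alkene neighbour, the charge on C9 at the transition state of the formyl member, -0.25 e, is more positive than that at the transition state of the methoxy member, -0.35 e. On the dipole's carbon, the charge on C1 at the transition state of the methoxy member, -0.17 e, and that at the transition state of the formyl member, -0.18 e, are about the same. At the product end of the step, the reaction energy in electronic energy between the separate, relaxed molecules of the two sides at ωB97M-V/def2-TZVP//B3LYP-D3(BJ)/def2-SVP in the gas phase for the methoxy member, -42.5 kcal/mol, is lower than that for the formyl member, -34.6 kcal/mol.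

That leaves the dipole's oxygen. The charge on O3 at the transition state of the formyl member, -0.40 e, is more positive than that at the transition state of the methoxy member, -0.50 e.

Does the charge on O3 at the transition state go along with the barrier in this pair?

In this pair the lower barrier in electronic energy above the separated molecules at ωB97M-V/def2-TZVP//B3LYP-D3(BJ)/def2-SVP in the gas phase goes with the less negative charge on O3 at the transition state.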